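`C[C:8]#[N+:4][O-:7].CO[C:2]1=[CH:9]CCCC1=O`

Two bonds have to be made, C8-C2 and O7-C9, and they form in the same step. In that step C2-C9 drops to a single bond, while C8-N4, drawn as a triple bond in the reactant, is drawn as a double bond in the product. No bond breaks as drawn. The overall change is `C[C:8]#[N+:4][O-:7].CO[C:2]1=[CH:9]CCCC1=O>>CO[C@@:2]12C(=O)CCC[C@@H:9]1[O:7][N:4]=[C:8]2C`.

One partner is acetonitrile oxide, `C[C:8]#[N+:4][O-:7]`. Its chain runs from a methyl group through C8 and N4 to O7, with a formal positive charge on N4 and a formal negative charge on O7. The other partner, `CO[C:2]1=[CH:9]CCCC1=O`, is a cyclohexenone, with a ring of six carbon atoms that holds a ketone and one carbon-carbon double bond. C2 is the double-bond carbon beside the carbonyl carbon, and it bears a methoxy group. C9, the other double-bond carbon, bears one hydrogen and is attached to a ring methylene group. Three methylene groups in a row lead from C9 round to the carbonyl carbon.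

At the transition state the reacting atoms form a ring of five atoms. The product, `CO[C@@:2]12C(=O)CCC[C@@H:9]1[O:7][N:4]=[C:8]2C`, keeps that ring: going round it, the atoms are C2, C8, N4, O7 and C9. This isoxazoline ring is fused to the six-membered carbocycle, and the two rings share C2 and C9. The methyl group stays on C8. The methoxy group stays on C2, which now carries no hydrogen and is attached to the carbonyl carbon, C8, C9 and the methoxy oxygen. C9 keeps its hydrogen and its methylene neighbour. The ketone and the three methylene groups remain in the six-membered ring. The product is drawn with a defined configuration at both C2 and C9.

For this reaction's class there is a card, counted over 51 reactions that we computed ourselves; as drawn, each is a 1,3-dipolar cycloaddition of a nitrile oxide to an alkene, and each has a path that joins its two ends; all of them pair a nitrile oxide with a cyclic enone, and vary in the group on the nitrile oxide's carbon and in the group on the double-bond carbon beside the carbonyl carbon of the cyclohexenone. At ωB97M-V/def2-TZVP//B3LYP-D3(BJ)/def2-SVP in the gas phase, all energies are electronic; a barrier counts from the separated molecules. On the card the middle eight tenths of the barriers run from 8.6 kcal/mol to 14.5 kcal/mol, around a median of 12.2 kcal/mol. How far such an estimate carries, the members show: left out in turn and given the median of the others, they are missed by 2.0 kcal/mol on the mean; for 57% of them the estimate lies within two kcal/mol. This reaction's own estimate, made without it, is 12.1 kcal/mol. Computed for this reaction itself, the barrier is 12.5 kcal/mol. That lies inside the span of the card's middle eight tenths. The estimate missed by 0.4 kcal/mol, too low; that is smaller than the card's mean error of 2.0 kcal/mol. At the saddle point, C8-C2: between 2.12 Å and 2.28 Å in eight of ten of the card's reactions, 2.21 Å by the card's estimate, 2.18 Å in the calculation; O7-C9: between 2.20 Å and 2.56 Å in eight of ten of the card's reactions, 2.33 Å by the card's estimate, 2.15 Å in the calculation. The saddle point is early, judged by how far the bond changes have come.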